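`COC(=O)[N-:5][N+:3](C)=[CH2:2].O=C[CH:1]=[CH2:7]`

Start with the bonds to make and break: read the labels on C2, C7, N5 and C1 in `COC(=O)[N-:5][N+:3](C)=[CH2:2].O=C[CH:1]=[CH2:7]>>COC(=O)[N:5]1[N:3](C)[CH2:2][CH2:7][C@@H:1]1C=O`. As drawn, from left to right, this step is a 1,3-dipolar cycloaddition of an azomethine imine to an alkene. Two bonds have to be made, C2-C7 and N5-C1. And what has to break? Nothing entirely: C2-N3 drops to a single bond, and C7-C1 drops to a single bond. What are you looking at on the left? The dipole is a chain of three atoms, C2, N3 and N5. C2 is a methylene end, double-bonded to N3. N3 carries a methyl group and the formal positive charge. N5 carries the formal negative charge and a methoxycarbonyl group. Its partner is propenal: C7 is the methylene end of the double bond, and C1 bears one hydrogen and the formyl group. And on the right? One neutral molecule, a saturated five-membered ring with two nitrogens next to each other. C2 and C7 are both methylene groups in that ring. C1 is a stereocentre, bonded to N5, C7, its hydrogen and the formyl group.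

By reaction energy is meant the difference between the separate, relaxed molecules of the two sides; both levels are run on one set of geometries, from B3LYP-D3(BJ)/def2-SVP; all energies are electronic energies in the gas phase. This step's reaction energy is -49.2 kcal/mol at B3LYP-D3(BJ)/def2-SVP and -40.0 kcal/mol at B3LYP-D3(BJ)/def2-TZVP: the reaction energy shifts by +9.2 kcal/mol. Among the 238 steps counted for this class, shifts run from +8.0 kcal/mol to +10.1 kcal/mol in eight cases of ten, with a median of +8.8 kcal/mol; this step is among those counted and lies inside that span. For a further step of this class, the estimate of the reaction energy at B3LYP-D3(BJ)/def2-TZVP is the value at B3LYP-D3(BJ)/def2-SVP plus 8.8 kcal/mol, allowing 1.3 kcal/mol (how far that span reaches from its median); it is the shift's spread that the margin measures: how near either level comes to the true value is another matter. On this step: -49.2 kcal/mol plus 8.8 kcal/mol gives -40.4 kcal/mol, against -40.0 kcal/mol at B3LYP-D3(BJ)/def2-TZVP; the two values lie 0.4 kcal/mol apart, inside the margin. This step's reaction energy is better taken from ωB97M-V/def2-TZVP, which on the same geometries gives -51.2 kcal/mol.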